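I start at the reactant end of the path, with every bond as drawn on the left. The reaction: `[CH:3]#[N+:6][CH2-:5].c1ccc([C:9]#[CH:8])nc1>>c1ccc([C:9]2=[CH:8][CH2:5][N:6]=[CH:3]2)nc1`. As drawn, from left to right, this step is a 1,3-dipolar cycloaddition of a nitrile ylide to an alkyne.

I read the left side first. One partner is `[CH:3]#[N+:6][CH2-:5]`. Its three heavy atoms form a chain: C3, N6, C5. A triple bond joins C3 to N6, and C3 carries one hydrogen. N6 carries the formal plus charge. C5 is a methylene end and carries the formal minus charge. The other partner is `[CH:8]#[C:9]c1ccccn1`. It has a triple bond between C9 and C8. C8 carries one hydrogen. C9 carries the pyridine ring, joined at the ring carbon next to the ring nitrogen.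

Now the right side. Two bonds must form: C3-C9 and C5-C8. C3 joins C9, the carbon bearing the pyridine ring. C5 joins C8, the carbon bearing hydrogen. The new ring on the right has five atoms, four carbons and one nitrogen. C9-C8 and C3-N6 are each drawn triple on the left and double on the right. On the right the formal charges are gone.

The drawing ends there. The path is still open, and I fix my terms for it. Unless something else is named, barriers are counted from the complex of the two partners and given in electronic energy, in the gas phase, at B3LYP-D3(BJ)/def2-SVP. By bond order is meant the Wiberg bond order in the IAO basis, by charge the IAO charge.

Where does the transition state lie? The transition state lies at 27% of the stretch of the path in which the bonds change. How high does it stand? The calculation finds an 11.0 kcal/mol barrier at B3LYP-D3(BJ)/def2-SVP in the gas phase, in electronic energy, above the complex of the two partners. Right beside it, the computed path has an 11.9 kcal/mol barrier at ωB97M-V/def2-TZVP//B3LYP-D3(BJ)/def2-SVP in the gas phase, in electronic energy, above the complex of the two partners. How far have the forming bonds come at that point? Early or late is judged here by the bond orders: on average the two forming bonds have come 18% of their way at the transition state (early under 40%, late over 60%), which makes it early; the place on the way, in per cent of the stretch, is a second measure. The path runs in one stage.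

Now I walk on along the path. I look at C3 and C9, then at C5 and C8. Once 49% of the stretch of the path in which the bonds change lies behind, the electronic energy at B3LYP-D3(BJ)/def2-SVP in the gas phase has come to 2.2 kcal/mol above the complex of the two partners; C3-C9 measures 2.11 Å (bond order 0.50), C5-C8 measures 2.36 Å (0.48). I keep my eye on C3-C9 and C5-C8 and move on. Once 96% of that stretch lies behind, the energy has come to -69.1 kcal/mol; C3-C9 measures 1.55 Å (bond order 1.02), C5-C8 measures 1.73 Å (0.95). From the point at 96% of that stretch the energy has 20.6 kcal/mol yet to fall to the minimum at the product end of the path. For the whole step, the calculation gives a reaction energy of -89.7 kcal/mol at B3LYP-D3(BJ)/def2-SVP in the gas phase, in electronic energy, between the minima at the two ends of the path.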